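What sits on and next to the reacting atoms can be read straight off the drawing: `CC(C)C[C:8](=[CH2:5])[CH-:2][N+:3]#[C:1]C>>CC(C)C[C:8]1=[CH:2][N:3]=[C:1](C)[CH2:5]1`. On the left stands an open chain of five atoms, C1, N3, C2, C8 and C5. C1 bears a methyl group and has a triple bond to N3. N3 carries the formal positive charge, and its other neighbour is C2. C2 holds one hydrogen and the formal negative charge. C8 bears an isobutyl group, is singly bonded to C2 and has a double bond to C5. C5 is a methylene end with two hydrogens. The methyl group on C1 and the isobutyl group on C8 are the two carbon groups on this chain.

The step drawn here, read from left to right, is a 1,5-electrocyclisation of a C-vinyl nitrile ylide.

Which bond is new? C1-C5 forms, and it joins the two ends of the chain: the carbon with the methyl group meets the methylene end. That is the one new bond as drawn. No bond breaks, and no hydrogen moves from one atom to another.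

What becomes of the multiple bonds? C8-C5 drops to a single bond. C2-C8 rises to a double bond. C1-N3, drawn as a triple bond on the left, drops to a double bond.

Where do the formal charges go? The product, `C[C:1]1=[N:3][CH:2]=[C:8](CC(C)C)[CH2:5]1`, carries none. N3 is there a neutral nitrogen with two neighbours, and C2 a neutral carbon that still holds its one hydrogen.

What does the product look like around its groups? It holds one ring of five atoms, four carbons and one nitrogen. The methyl group remains on C1, which is now doubly bonded to N3 and singly bonded to C5. The isobutyl group remains on C8, which is now doubly bonded to C2 and singly bonded to C5. C5 is a ring methylene between C1 and C8.

That settles the structures. How far along its path does the saddle point of this step lie, and where does that place the step among its like?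

How far a bond has come means the share that it has made of its change in Wiberg bond order between the path's two ends; energies are electronic, at B3LYP-D3(BJ)/def2-SVP, in the gas phase, counted from the minimum at the reactant end of the path. The barrier comes to 11.7 kcal/mol, the reaction energy to -43.1 kcal/mol. At the saddle point C1-C5 measures 2.45 Å (bond order 0.31).

The 66 steps of its class, computed alike, have a median of 25% for how far the forming bond has come at the saddle point, and eight of ten lie between 24% and 25%; here it is 24%: this step lies at the lower edge of that span, within a point of its end. Cut in two at their median reaction energy, -42.9 kcal/mol, these steps stand so: the more downhill half has its saddle points at a median of 24%, the other half at 25%: within a point of each other: in this class the two halves do not part; this step is of the more downhill half. Three classes, computed alike and ordered by their median reaction energies, each with that median and, behind it, the median of how far the bonds have come at its saddle points: this step's class, 66 steps: -42.9 kcal/mol, 25%; a concerted [3,3] rearrangement of an O-allylic thiono compound to the S-allylic thiolo compound, 38 steps: -10.3 kcal/mol, 43%; a 1,3-silyl shift of an allylsilane, 146 steps: +4.1 kcal/mol, 51%. A next step of this step's class has one point to allow for around the class's median: eight of ten or more of its steps keep within that. With the geometries unchanged, a better level, ωB97M-V/def2-TZVP, gives this step a reaction energy of -51.8 kcal/mol. At ωB97M-V/def2-TZVP the median reaction energy for this step's class would be about -51 kcal/mol in place of -42.9 kcal/mol.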